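On seeing the structures, the first thought goes to what has to come apart: `N#C[C:6]1=[C:8](c2ccc(C(F)(F)F)cc2)[C@@H:7]2O[C@H:5]1[CH:9]=[CH:4]2>>N#C[c:6]1[c:8](-c2ccc(C(F)(F)F)cc2)[cH:7]o[cH:5]1.[CH:4]#[CH:9]`. The step drawn here, read from left to right, is a retro-Diels-Alder loss of an alkyne from a 7-oxanorbornadiene to a furan. What can be read off the drawing? The oxygen bridges C5 and C7, a double bond between C4 and C9 forms another bridge, and C6 and C8 share a further double bond, with the cyano group on C6 and the trifluoromethyl-substituted aryl group on C8. C7-C4 and C5-C9 break. C4 and C9 leave as acetylene, and the ring of C5, C6, C8, C7 and the oxygen remains as the furan.

What can be judged from the structures alone? The forecaster reasoned that the new furan ring and the opening of the bicycle should be set against the double bond given up for the triple bond of acetylene. It expected these two sides to come close to balance, so the transition state should be central. And how high a pass would that leave? The forecaster judged that the cyano group and the aryl group would lower the barrier somewhat. It concluded that the furan to be gained should pull the barrier down as well. What of the lengths? Both breaking bonds should be stretched at the transition state and should stop short of separation. The forecaster judged the cyano group to be the stronger acceptor. It expected slight asynchrony from this, with C5-C9 a little longer than C7-C4.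

A careful reader wants each of these claims tested in turn, beginning with the most basic question: is there a proper saddle point to talk about? The calculation locates a transition state with a single imaginary frequency of 562i cm-1. Next, the geometry of that structure, one bond at a time. The path runs from a C7-C4 distance of 1.55 Å at the reactant end of the path to a C7-C4 distance of 2.18 Å at the transition state. The forecast of 2.17 Å for C7-C4 came out 0.01 Å too short, which counts as a hit. The remaining breaking bond spans a C5-C9 distance of 1.55 Å at the reactant end of the path to a C5-C9 distance of 2.15 Å at the transition state. The forecast of 2.21 Å for C5-C9 came out 0.06 Å too long, which counts as a hit.

Now the height of the pass, which cannot be read off any drawing. Energies are given in electronic energy at PBE0-D3(BJ)/def2-TZVP//B3LYP-D3(BJ)/def2-SVP in the gas phase, unless something else is named, and a barrier is counted from the minimum at the reactant end of the path. The computed climb is a barrier in electronic energy above the minimum at the reactant end of the path at PBE0-D3(BJ)/def2-TZVP//B3LYP-D3(BJ)/def2-SVP in the gas phase that comes to 43.9 kcal/mol. The blind forecast of 31.0 kcal/mol for the barrier in electronic energy above the minimum at the reactant end of the path at PBE0-D3(BJ)/def2-TZVP//B3LYP-D3(BJ)/def2-SVP in the gas phase came out 12.9 kcal/mol too low. And what separates the two ends of the path? The step as a whole comes with a reaction energy in electronic energy between the minima at the two ends of the path at PBE0-D3(BJ)/def2-TZVP//B3LYP-D3(BJ)/def2-SVP in the gas phase that comes to 21.1 kcal/mol. In electronic energy at this level, the step is more uphill than the near balance that the forecaster expected.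

Lengths and energies leave open what the electrons are doing at the saddle point, so bond orders are needed next. Bond orders are Wiberg bond orders in the IAO basis and charges are IAO charges, at B3LYP-D3(BJ)/def2-SVP. Inside the ring that becomes the furan the transition state has C7-C8 with a bond order of 1.28 at the transition state and C6-C5 with a bond order of 1.25. Between the two substituted carbons stands C8-C6 with a bond order of 1.38. The departing two-carbon unit has C9-C4 with a bond order of 2.50.

Do the two breaking bonds keep pace? Their bond orders give a direct test: the bond order of C7-C4 at the transition state, 0.37, and that of C5-C9, 0.39, are about the same. The motion across the saddle point gives a second test. Of the stretching of the two breaking bonds in the imaginary mode, C7-C4 makes up 48%. The structure carries a synchronicity of 0.98 at the transition state. Along the path C7-C4 and C5-C9 change together, and along the path the bonds change in one stage. C7-C4 and C5-C9 are about equally far along at the transition state.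

One question remains: how far along the path does the saddle point stand? C7-C4 has made 62% of its change in bond order at the transition state, and C5-C9 has made 60% of its change in bond order. The two breaking bonds have made 61% of their change in bond order on average. The blind forecast that the transition state would be central does not hold: the transition state is late.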